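One group is changed: the alkyne carries a trifluoromethyl group in `FC(F)(F)[C:5]#[CH:3]` and a cyanomethyl group in `N#CC[C:5]#[CH:3]`. Everything else stays as it was, and both alkynes meet `CCC/[C:4](C)=[S+:7]/[O-:8]`. The trifluoromethyl member runs as `CCC/[C:4](C)=[S+:7]/[O-:8].FC(F)(F)[C:5]#[CH:3]>>CCC[C@@:4]1(C)[S:7][O:8][CH:3]=[C:5]1C(F)(F)F`, and the cyanomethyl member forms the same bonds. Two bonds form, C4-C5 and O8-C3, and they close a five-membered ring through C4, S7, O8, C3 and C5. The varied group stands on C5, an atom that gains a bond in this step. What does this one change do to the barrier? What happens to each new bond at the transition state? How evenly do they form, and where does each step end?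

Start with the barrier. Energies are given in electronic energy at ωB97M-V/def2-TZVP//B3LYP-D3(BJ)/def2-SVP in the gas phase and a barrier is counted from the separated molecules, unless something else is named. In the calculation, from the trifluoromethyl member to the cyanomethyl member the barrier in electronic energy above the separated molecules at ωB97M-V/def2-TZVP//B3LYP-D3(BJ)/def2-SVP in the gas phase goes up by 5.0 kcal/mol, from 19.5 kcal/mol to 24.5 kcal/mol.

The group sits on C5. The new bond at that carbon is C4-C5. How long is it at each saddle point? C4-C5 at the transition state of the cyanomethyl member, 2.34 Å, is shorter than that bond at the transition state of the trifluoromethyl member, 2.40 Å. What then of O8-C3, which closes at C3, the other carbon of the triple bond? O8-C3 at the transition state of the cyanomethyl member, 2.03 Å, is longer than that bond at the transition state of the trifluoromethyl member, 1.98 Å.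

How far have the two forming bonds come? Here bond orders are Wiberg bond orders in the IAO basis, at B3LYP-D3(BJ)/def2-SVP. By this measure, the mean share of their change in bond order that the two forming bonds have made at the transition state of the trifluoromethyl member, 30%, and that at the transition state of the cyanomethyl member, 31%, are about the same. On the position of the saddle point, the transition state is early in both members.

How evenly do the two bonds form within each member? The synchronicity answers that: the synchronicity at the transition state of the trifluoromethyl member, 0.90, is smaller than that at the transition state of the cyanomethyl member, 0.99. For the second member, O8-C3 and C4-C5 are about equally far along at the transition state of the cyanomethyl member.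

Where does each step end? Each closes to its ring, `CCC[C@@]1(C)SOC=C1C(F)(F)F` for the trifluoromethyl member and `CCC[C@]1(C)SOC=C1CC#N` for the cyanomethyl member. As for the energy of these two steps, the reaction energy in electronic energy between the separate, relaxed molecules of the two sides at ωB97M-V/def2-TZVP//B3LYP-D3(BJ)/def2-SVP in the gas phase for the cyanomethyl member, -49.8 kcal/mol, is higher than that for the trifluoromethyl member, -56.1 kcal/mol.

One further pair of barriers stands beside the first, from the method that supplied the geometries. In that pair, the barrier in electronic energy above the separated molecules at B3LYP-D3(BJ)/def2-SVP in the gas phase for the cyanomethyl member, 14.4 kcal/mol, is higher than that for the trifluoromethyl member, 9.0 kcal/mol.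

Does the C4-C5 distance at the transition state go along with the barrier in this pair?

In this pair the lower barrier in electronic energy above the separated molecules at ωB97M-V/def2-TZVP//B3LYP-D3(BJ)/def2-SVP in the gas phase goes with the longer C4-C5 distance at the transition state.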